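Look first at what sits on the reacting atoms. The diene `[CH2:3]=[CH:9]/[CH:1]=[CH:5]/SC` carries a methylthio group on C5, and its other end, C3, is a plain methylene. In the partner `[CH2:2]=[CH:6]C=O` the aldehyde group stands on C6, while C2 is a methylene end. Which bonds must be made? C3-C6 forms and C5-C2 forms, closing the ring of the product `CS[C@H:5]1[CH:1]=[CH:9][CH2:3][C@H:6](C=O)[CH2:2]1`. C3-C9 drops to a single bond, C1-C5 drops to a single bond, C6-C2 drops to a single bond, and C9-C1 rises to a double bond. In the product the sulfur group and the aldehyde group stand on ring carbons that have one methylene between them. The reacting atoms form a ring of six atoms at the saddle point, in the exo shape with the aldehyde's carbonyl group s-cis to the reacting double bond beside it.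

What would you expect before any number? The forecaster reasoned that the sulfur lone pair feeds the diene and that the aldehyde group pulls density from the alkene. It reasoned that the better matched pairing would join the ends the other way round, so this pairing should cost somewhat more. The forecaster thought that the sulfur group would still keep the barrier below that of a diene without it. For the reaction energy, the forecaster argued that two pi bonds traded for two sigma bonds should release plenty of energy, and that the ring should take both groups without trouble.

Now to the energies, and you need a convention: what follows is electronic energy at ωB97M-V/def2-TZVP on geometries from B3LYP-D3(BJ)/def2-SVP in the gas phase wherever nothing else is named, with each barrier counted from the separated molecules. For this saddle point the calculation finds a 17.6 kcal/mol barrier in electronic energy above the separated molecules at ωB97M-V/def2-TZVP//B3LYP-D3(BJ)/def2-SVP in the gas phase. On the height of the climb, the blind forecast of 17.0 kcal/mol for the barrier in electronic energy above the separated molecules at ωB97M-V/def2-TZVP//B3LYP-D3(BJ)/def2-SVP in the gas phase came out 0.6 kcal/mol too low, which counts as a hit. The blind forecast of -37.0 kcal/mol for the reaction energy in electronic energy between the separate, relaxed molecules of the two sides at ωB97M-V/def2-TZVP//B3LYP-D3(BJ)/def2-SVP in the gas phase came out 7.9 kcal/mol too high.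

From where else can you count? The two molecules form a complex on the way, and from there you get a 19.3 kcal/mol barrier in electronic energy above the complex of the two partners at ωB97M-V/def2-TZVP//B3LYP-D3(BJ)/def2-SVP in the gas phase. At the geometry's own level, counted from the complex of the two partners the barrier in electronic energy at B3LYP-D3(BJ)/def2-SVP in the gas phase is 4.8 kcal/mol higher than counted from the separated molecules. The depth of the complex is no sharp number here: in a double-zeta basis close partners borrow each other's basis functions, and that lowers both the complex and the transition state by a few kcal/mol against the separated molecules.

And what do other levels make of the same geometries? Side by side, with the saddle point and the minima on both sides kept as optimised at B3LYP-D3(BJ)/def2-SVP, the barrier in electronic energy above the separated molecules in the gas phase comes to 10.8 kcal/mol at B3LYP-D3(BJ)/def2-SVP, 14.5 kcal/mol at M06-2X/6-311+G(d,p), 17.1 kcal/mol at ωB97X-D/6-311+G(d,p), 19.0 kcal/mol at ωB97X-D/def2-TZVP and 17.6 kcal/mol at ωB97M-V/def2-TZVP.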